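`c1cc2c([s:3][c:7]([c:9]2[CH2:8][NH2:1])-[c:6]2[c:2](cc(OC)c[cH:5]2)[NH2:10])cc1`

The part that moves is the bond C7-C6, the link between a sulfur ring and an amino-bearing benzene ring. The sulfur ring has five members and carries a fused benzene ring, and a methoxy group sits on the far side of the other ring, opposite C6.

`c1cc2c([s:3][c:7]([c:9]2[CH2:8][NH2:1])-[c:6]2[c:2](cc(OC)c[cH:5]2)[NH2:10])cc1`

The step is a biaryl-type turn through the plane. Next to the axis, C9 bears a methylene carbon, S3 is bare, C2 bears an amino group and C5 bears a hydrogen. Energies and structures were taken from a neural network potential named OrbMol v2.

Working from the drawing alone, the forecaster first noted that the outer angles of the five-membered ring splay its neighbours apart, which helps any turn through the plane. The main cost in the flat form looked to be the C8 methylene, with hydrogens such as H8, pressing on H5, a clash softened by the splay, by in-plane bending and by the aminomethyl group turning aside. Sulfur against the amino nitrogen seemed moderately tight, but the forecaster judged that sulfur could tolerate it and that the amino group could tilt. Conjugation between the rings seemed likely to repay a little once they lay flat. The forecaster then reasoned that the start held something the flat form loses: with the rings twisted, H10 could reach across to the lone pair of N1 and form a hydrogen bond within an eight-membered loop. Adding that lost bond to the steric cost, the forecaster settled on a clearly twisted start and a moderate barrier.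

In the flat form C9 lines up with C5, and S3 with C2. At the top of the barrier the twist about C7-C6 comes to 10°; it is about 55° in the starting form and about 80° in the final form. For the twist at the start the forecast stood at 56°, about 1° too wide. The torsion C9-C7-C6-C2 is 170° at the top of the barrier. Where C9 passes C5, the nearest approach is H8···H5 at 1.83 Å, and where S3 passes C2, S3···H10 closes to 2.35 Å at the top of the barrier. The potential was fitted to ωB97M-V/def2-TZVPD. In the starting form the angle S3-C7-C6 is 121°, at the top of the barrier 119°, in the final form 119°. C7-C6 passes from 1.48 Å in the starting form to 1.49 Å at the top of the barrier and to 1.48 Å in the final form. A turn about C9-C8 comes with the motion, and the torsion angle C7-C9-C8-N1 is -61° at the top of the barrier.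

Gas-phase electronic energy is meant, measured from the first minimum. The passage carries a barrier of 12.0 kcal/mol. The barrier comes from a single starting conformer. The step ends 1.4 kcal/mol above its start, which leaves a return barrier of 10.6 kcal/mol. The guess for the barrier, 7.0 kcal/mol, came out 5.0 kcal/mol too low. Only this passage was computed, not the one that brings C9 past C2.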